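`CC(C)C(C)C[C:1](=O)[NH:3][CH3:9]`

Which of C1-H9, C9-H9 and N3-C1 have to be made, and which broken, in `CC(C)C(C)C[C:1](=O)[NH:3][CH3:9]>>CC(C)C(C)C[CH:1]=O.[NH:3]=[CH2:9]`? A class means here the same pattern of bonds that form, break or change their order, between the same elements; its members are steps of two public data sets, computed anew.

What stands on the left? It is a single molecule, a secondary amide, `[CH3:9][NH:3][C:1](=O)CC(C)C(C)C`. Its carbonyl carbon C1 carries an oxygen, the nitrogen N3 and a methylene group. That methylene group leads on to a branched chain of two methine carbons, the first bearing one methyl group and the second two. N3 carries C1, C9 and one hydrogen. C9 is a methyl carbon: N3 is its one heavy neighbour, and H9 is one of its three hydrogens.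

Where does H9 go? C1-H9 forms and C9-H9 breaks, so this hydrogen passes from the methyl carbon to the carbonyl carbon.

What happens to the nitrogen? N3-C1 breaks, and one molecule becomes two. C9-N3 rises to a double bond in the same step. The carbonyl oxygen stays on C1, and the branched chain takes part in none of these bond changes.

What is new in the products? C1 now bears the former H9 where N3 stood, which makes it the carbon of an aldehyde, `CC(C)C(C)CC=O`. The other product is the imine `[CH2:9]=[NH:3]`, in which a double bond joins N3, with its one hydrogen, to C9, with its two remaining hydrogens.

What do the reacting atoms form at the saddle point? In the calculation, C1, N3, C9 and H9 form a ring of four atoms there.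

Barriers from the minimum at the reactant end of the path, in electronic energy, in the gas phase, on geometries optimised at B3LYP-D3(BJ)/def2-SVP. Between B3LYP/def2-SVP and B3LYP-D3(BJ)/def2-SVP this step's barrier moves by -0.7 kcal/mol: from 92.6 kcal/mol to 91.9 kcal/mol. That move has a median of -0.3 kcal/mol in its class (86 steps computed alike) and runs from -0.7 kcal/mol to +0.2 kcal/mol in eight of ten: this step lies at the lower edge of that span. Between B3LYP/def2-SVP and B3LYP-D3(BJ)/def2-SVP the class's median move is small, -0.3 kcal/mol: on a next step of this class computed alike it is the allowance that counts: 0.5 kcal/mol around the barrier at B3LYP/def2-SVP with the median added, as in eight of ten or more of these steps. On this step itself 92.6 kcal/mol with the median added gives 92.3 kcal/mol, 0.4 kcal/mol from the 91.9 kcal/mol at B3LYP-D3(BJ)/def2-SVP: within that allowance; taken as it is, the barrier at B3LYP/def2-SVP misses that at B3LYP-D3(BJ)/def2-SVP by 0.7 kcal/mol; this step is one of the 86 steps counted.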